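Faced with `CC(C)[N-:6]/[N+:7](C)=[N:5]/C.C[CH:2]=[CH2:9]>>CC(C)[N:6]1[N:7](C)[N:5](C)[CH2:9][C@H:2]1C`, the forecaster thought the three-nitrogen chain was a rather unstable dipole. As drawn, from left to right, this step is a 1,3-dipolar cycloaddition of an azimine to an alkene. Partner A is `C/[N:5]=[N+:7](\C)[N-:6]C(C)C`, which bears N5, N6 and N7, and partner B is `[CH2:9]=[CH:2]C`, which bears C2 and C9.

I read the drawing before anything else. N6 carries the isopropyl group and the formal negative charge. N7, the middle atom, carries a methyl group and the formal positive charge. N5 carries a methyl group too. C2 is the alkene carbon with the methyl group, and C9 is the terminal methylene. N5-C9 forms. N6-C2 forms. N5-N7 drops to a single bond. C9-C2 drops to a single bond. Five atoms make up the new ring: N5, N6, N7, C2 and C9. The transition state is the exo one.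

Now the forecast, step by step. The forecaster reasoned that the lone pairs at the ends of the dipole would make it a good nucleophile. Partner B was thought to be only weakly activated. The forecaster assumed that bringing two molecules together would add an entropy cost on top of the electronic barrier. The isopropyl group on N6 and the methyl group on C2 should get in each other's way. The forecaster concluded that N6-C2 would be the longer contact, and that N5-C9 at the unsubstituted carbon would be the closer one. The forecaster reasoned that two strong bonds formed from a high-energy dipole would make the step strongly exothermic. It inferred that both bonds would still be long at the saddle point, and that the transition state would be early.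

I set that down and open the calculation. Energy comes first. The level is ωB97M-V/def2-TZVP//B3LYP-D3(BJ)/def2-SVP in the gas phase, the energies are given in free energy (harmonic, 1 atm) and a barrier is counted from the separated molecules, unless something else is named. In electronic energy I can split the climb into its parts. The 20.2 kcal/mol of electronic energy to distort partner A, the 12.6 kcal/mol of electronic energy to distort partner B and the electronic interaction energy of -15.8 kcal/mol between them add up to the barrier of 17.0 kcal/mol in electronic energy above the separated molecules at B3LYP-D3(BJ)/def2-SVP in the gas phase. Which partner pays the larger share? The electronic distortion energy of partner A at B3LYP-D3(BJ)/def2-SVP in the gas phase, 20.2 kcal/mol, is larger than that of partner B, 12.6 kcal/mol. Now the medium, in electronic energy again. Going from the gas phase to the SMD (solvation model based on density) continuum model of acetonitrile at B3LYP-D3(BJ)/def2-SVP, in electronic energy, raises the barrier, counted from the separated molecules, by 1.6 kcal/mol. Going from the gas phase to the SMD (solvation model based on density) continuum model of toluene at B3LYP-D3(BJ)/def2-SVP, in electronic energy, moves the barrier, counted from the separated molecules, by 0.7 kcal/mol: the two values count as about the same.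

Next I want free energy, level by level. On the geometries optimised at B3LYP-D3(BJ)/def2-SVP, the saddle point's and those of the minima on both sides, the barrier in free energy (harmonic, 1 atm) above the separated molecules in the gas phase comes to 31.9 kcal/mol at B3LYP-D3(BJ)/def2-SVP, 41.4 kcal/mol at B3LYP/6-31G(d), 36.6 kcal/mol at M06-2X/def2-TZVP, 31.0 kcal/mol at PBE0-D3(BJ)/def2-SVP and 36.7 kcal/mol at ωB97M-V/def2-TZVP. The blind forecast of 25.0 kcal/mol for the barrier in free energy (harmonic, 1 atm) above the separated molecules at ωB97M-V/def2-TZVP//B3LYP-D3(BJ)/def2-SVP in the gas phase turned out 11.7 kcal/mol too low. Over the whole step, the calculation arrives at a reaction energy of -18.1 kcal/mol at ωB97M-V/def2-TZVP//B3LYP-D3(BJ)/def2-SVP in the gas phase, in free energy (harmonic, 1 atm), between the separate, relaxed molecules of the two sides. Along the path the bonds change in one stage.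

Now the saddle point itself. I start with the contact at the terminal carbon. The optimised structure has N5-C9 at 2.02 Å at the transition state. The forecast of 2.15 Å for N5-C9 turned out 0.13 Å too long, which counts as a hit. I move to the contact at the methyl-bearing carbon. Here the saddle point has N6-C2 at 2.27 Å. The forecast of 2.40 Å for N6-C2 turned out 0.13 Å too long, which counts as a hit. The closed ring gives the scale, with N5-C9 at 1.46 Å at the product end of the path and N6-C2 at 1.50 Å.

One convention comes in here. Charges are IAO charges and bond orders are Wiberg bond orders in the IAO basis, at B3LYP-D3(BJ)/def2-SVP. At the saddle point the new bonds stand at a bond order of 0.46 for N5-C9 at the transition state and a bond order of 0.38 for N6-C2. The bonds of the dipole and the alkene stand at a bond order of 1.24 for N5-N7, a bond order of 1.28 for N7-N6 and a bond order of 1.47 for C9-C2. How far has each new bond come? N5-C9 has made 46% of its change in bond order, and N6-C2 has made 39% of its change in bond order. The two forming bonds have made 42% of their change in bond order on average. The step has a synchronicity of 0.92 at the transition state. The blind forecast that the transition state would be early does not hold: the transition state is central.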